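Let us begin with what is on the board. The bromo member is drawn as `Br/[CH:6]=[CH:1]/[CH:3]=[CH2:8].Fc1cccc(C[CH:4]=[O:9])c1>>Fc1cccc(C[C@H:4]2[CH2:8][CH:3]=[CH:1][C@H:6](Br)[O:9]2)c1`, and the methyl member as `C/[CH:6]=[CH:1]/[CH:3]=[CH2:8].Fc1cccc(C[CH:4]=[O:9])c1>>C[C@H:6]1[CH:1]=[CH:3][CH2:8][C@H:4](Cc2cccc(F)c2)[O:9]1`. The aldehyde `[O:9]=[CH:4]Cc1cccc(F)c1` is the partner in both, and the diene differs in one group: `[CH2:8]=[CH:3]/[CH:1]=[CH:6]/Br` has a bromine atom on C6, and `[CH2:8]=[CH:3]/[CH:1]=[CH:6]/C` has a methyl group on that carbon. Now we read off the reacting atoms. C8 is the methylene end of the diene and bears no group. C4 is the aldehyde carbon, with O9 on it. Two bonds form, C8-C4 and C6-O9. C4-O9 drops to a single bond. C8-C3 drops to a single bond, C1-C6 drops to a single bond, and C3-C1 rises to a double bond. The group we vary sits directly on C6, an atom that gains a bond, and C8 stands at the other end of the diene.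

Three things are open. How high is the barrier with each group? What do the two new bonds look like at each transition state? Where does each step end?

For the energies we take the setting, unless another is named: electronic energy, ωB97M-V/def2-TZVP//B3LYP-D3(BJ)/def2-SVP, the gas phase, with a barrier measured from the separated molecules. Between the two groups, from the methyl member to the bromo member the barrier in electronic energy above the separated molecules at ωB97M-V/def2-TZVP//B3LYP-D3(BJ)/def2-SVP in the gas phase goes up by 2.3 kcal/mol, from 21.2 kcal/mol to 23.5 kcal/mol.

Now we turn to the saddle points, and the words we use for them need a meaning: by bond order is meant the Wiberg bond order in the IAO basis, at B3LYP-D3(BJ)/def2-SVP. We start with C6-O9, the new bond at the carbon that carries the group, and then turn to C8-C4 at the other end of the diene. How long is each at the transition state, and how much of its change has it made? The two members are about the same in the C8-C4 distance, the C6-O9 distance and the mean share of their change in bond order that the two forming bonds have made, all at the transition state. Inside the bromo member, which of the two has come further? At the transition state of the bromo member, C8-C4 is further along than C6-O9. How evenly do the two new bonds develop in each member? The synchronicity at the transition state of the bromo member, 0.75, is smaller than that at the transition state of the methyl member, 0.82. And where on the path does each transition state stand? The transition state is central in both members.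

Then we come to the end of the step, where each member has closed its ring of six atoms and C6 carries both O9 and its group. The reaction energy in electronic energy between the separate, relaxed molecules of the two sides at ωB97M-V/def2-TZVP//B3LYP-D3(BJ)/def2-SVP in the gas phase for the methyl member, -29.1 kcal/mol, is higher than that for the bromo member, -34.4 kcal/mol. One pair of barriers remains: the barrier in electronic energy above the separated molecules at B3LYP-D3(BJ)/def2-SVP in the gas phase for the methyl member, 15.3 kcal/mol, is lower than that for the bromo member, 17.6 kcal/mol.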